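How high is the barrier when this ketene meets this aldehyde, and what does the transition state look like?

The forecaster thought at once of a formal two-plus-two cycloaddition closing a four-membered lactone ring. Let us name the players before going on: partner A is `CC[CH:3]=[C:6]=O`, which bears C3 and C6, and partner B is `COC(=O)OC[CH:8]=[O:7]`, which bears O7 and C8. The drawn structures tell us that C3-C8 and C6-O7 are the two new bonds, while C3-C6 and C8-O7 drop to single bonds.

Now let us follow the forecaster's reasoning one step at a time. The forecaster reasoned that C6 would be the electrophilic site and that C3 would be the nucleophilic end. It reasoned that O7 would be the nucleophile toward C6, and that C8 would be the electrophile toward C3. The forecaster expected the ethyl group on C3 to help the carbon-carbon bond and slightly hinder approach at C6. It argued that the carbonate-bearing methylene on C8 would make C8 a somewhat better electrophile and O7 a slightly poorer donor, and that these two effects would roughly cancel. The barrier should then sit where an uncatalysed addition of a ketene to an aldehyde normally sits. The forecaster expected C6-O7 to be partly made at the transition state and C3-C8 to be much longer. It judged that one bond would be well formed and the other only beginning, and that the transition state would lie centrally along the path.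

Now we can open the calculation, one question at a time. Start with the shape of the path: the path runs in one stage, and the saddle point carries a single imaginary frequency of 477i cm-1.

How long are the forming bonds there? Take the carbon-carbon bond: the optimised structure has C3-C8 at 2.28 Å at the transition state. The forecast of 2.25 Å for C3-C8 came out 0.03 Å too short, which counts as a hit. Then comes the carbon-oxygen bond, where the calculation finds C6-O7 at 1.83 Å. The forecast of 1.85 Å for C6-O7 came out 0.02 Å too long, which counts as a hit. For scale, the same two bonds appear as C3-C8 at 1.54 Å at the product end of the path and C6-O7 at 1.38 Å.

Before the next question, a word on terms: by bond order is meant the Wiberg bond order in the IAO basis, by charge the IAO charge, at B3LYP-D3(BJ)/def2-SVP. How far have the bonds come? The two forming bonds carry a bond order of 0.33 for C3-C8 at the transition state and a bond order of 0.40 for C6-O7. The two reacting double bonds carry a bond order of 1.37 for C3-C6 and a bond order of 1.43 for C8-O7. Measured as progress, C3-C8 has covered 34% of the way to its product bond order, and C6-O7 has covered 39% of the way to its product bond order. In bond order, then, the forming bonds are more evenly advanced than in the forecast that one would be well formed and the other only beginning. The motion across the saddle point divides this way: C3-C8 makes up 26% of the stretching of the two forming bonds in the imaginary mode, and C6-O7 makes up 74% of the stretching of the two forming bonds in the imaginary mode. The two forming bonds have made 36% of their change in bond order on average at the transition state. The blind forecast that the transition state would be central does not hold: the saddle point is early.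

Who gives electrons, and who takes them? Partner A has given up 0.05 e of charge at the transition state, and partner B has taken up 0.05 e of charge at the transition state. Now look at the orbitals of the two partners. The gap from the HOMO of partner B to the LUMO of partner A at B3LYP-D3(BJ)/def2-SVP, 6.3 eV, is larger than the gap from the HOMO of partner A to the LUMO of partner B at B3LYP-D3(BJ)/def2-SVP, 5.2 eV.

That leaves the energies, and here is the convention for them: barriers are counted from the separated molecules; unless something else is named they are given in electronic energy, in the gas phase, at ωB97M-V/def2-TZVP//B3LYP-D3(BJ)/def2-SVP. For the step as a whole, the calculation gives a reaction energy of -37.2 kcal/mol in electronic energy between the separate, relaxed molecules of the two sides at ωB97M-V/def2-TZVP//B3LYP-D3(BJ)/def2-SVP in the gas phase. What does the climb cost each partner? The electronic distortion energy of partner B at B3LYP-D3(BJ)/def2-SVP in the gas phase, 8.1 kcal/mol, is smaller than that of partner A, 18.8 kcal/mol. Next come the parts of the barrier: the 18.8 kcal/mol of electronic energy to distort partner A, the 8.1 kcal/mol of electronic energy to distort partner B and the electronic interaction energy of -9.8 kcal/mol between them add up to the barrier of 17.1 kcal/mol in electronic energy above the separated molecules at B3LYP-D3(BJ)/def2-SVP in the gas phase. The calculation's final figure for the climb is a 21.5 kcal/mol barrier in electronic energy above the separated molecules at ωB97M-V/def2-TZVP//B3LYP-D3(BJ)/def2-SVP in the gas phase. The blind forecast of 28.0 kcal/mol for the barrier in electronic energy above the separated molecules at ωB97M-V/def2-TZVP//B3LYP-D3(BJ)/def2-SVP in the gas phase came out 6.5 kcal/mol too high.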